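The forecaster had before it the drawn reactant `C[C@@](O)(C=O)C(N)=O`, the drawn product `C/C(O)=C(\N)OC=O`, the list of bonds that change, and the level and medium of the calculation to come. It had no energy, no optimised geometry, no bond order and no charge. What follows sets its reasoning beside the computed values, item by item.

The structures themselves fix the outline. In the labelled reaction `C[C@@:9](O)([CH:2]=O)[C:1](N)=[O:8]>>C/[C:9](O)=[C:1](\N)[O:8][CH:2]=O` the formyl carbon C2 is attached to C9, which also bears a methyl group and a hydroxyl group. C9 is joined to the amide carbon C1, and C1 carries the amino group and the oxygen O8. In the product C2 sits on O8. C2-O8 forms and C9-C2 breaks; C9-C1 rises to a double bond and C1-O8 drops to a single bond. The reacting atoms C9, C1, O8 and C2 close a ring of four atoms at the transition state.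

The forecaster reasoned that the formyl carbon would have to keep partial bonding to both ends through this small ring. It reasoned further that the amide carbonyl would have to be partly disrupted before the new framework could be built, so that the barrier should be high. The forecaster thought that the hydroxyl and amino groups could feed electron density into the emerging double bond, and that the formyl carbonyl could accept density from O8, which should ease the migration somewhat. In the forecaster's view the constraint of the small ring would still outweigh these aids. The forecaster assumed as well that the conversion would bring no strong release of energy, and its estimate of the barrier was set accordingly. For the geometry, both partial bonds to C2 were expected to be long, with the breaking bond expected to be somewhat longer than the forming one. The forecaster judged bond making and bond breaking to be comparably advanced, so it expected a central transition state.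

Geometry comes first. At the reactant end the optimised structure has a C9-C2 distance of 1.53 Å at the reactant end of the path, and the saddle point has a C9-C2 distance of 2.05 Å at the transition state. The forecast of 2.05 Å for C9-C2 was exactly right, which counts as a hit. The other partial bond of the ring appears with a C2-O8 distance of 1.58 Å, to be set beside a C2-O8 distance of 1.36 Å at the product end of the path. For this contact, the blind forecast of 1.95 Å for C2-O8 at the transition state was 0.37 Å too long.

The height of the saddle point needs a convention: energies are given in electronic energy at ωB97M-V/def2-TZVP//B3LYP-D3(BJ)/def2-SVP in the gas phase, unless something else is named, and a barrier is counted from the minimum at the reactant end of the path. On that footing, the migration comes out with a barrier of 54.8 kcal/mol in electronic energy above the minimum at the reactant end of the path at ωB97M-V/def2-TZVP//B3LYP-D3(BJ)/def2-SVP in the gas phase. The blind forecast of 44.0 kcal/mol for the barrier in electronic energy above the minimum at the reactant end of the path at ωB97M-V/def2-TZVP//B3LYP-D3(BJ)/def2-SVP in the gas phase was 10.8 kcal/mol too low. The same calculation assigns the step a reaction energy of 24.1 kcal/mol in electronic energy between the minima at the two ends of the path at ωB97M-V/def2-TZVP//B3LYP-D3(BJ)/def2-SVP in the gas phase, and the path has a single stage.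

There remains the question of where along the path the saddle point lies. A word on definitions: bond orders are Wiberg bond orders in the IAO basis and charges are IAO charges, at B3LYP-D3(BJ)/def2-SVP. By these bond orders, C2-O8 has made 64% of its change in bond order at the transition state, and C9-C2 has made 56% of its change in bond order. In the same analysis, on average the two forming and breaking bonds stand at 60% of their change in bond order. As to its place on the path, the blind forecast that the transition state would be central does not hold: this is a late transition state.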